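`O=c1o[cH:4][cH:9][cH:1][c:8]1C(F)(F)F.FC(F)(F)[C:3]#[CH:7]>>O=C1O[C@@H:4]2[CH:9]=[CH:1][C@@:8]1(C(F)(F)F)[C:3](C(F)(F)F)=[CH:7]2`

`O=c1o[cH:4][cH:9][cH:1][c:8]1C(F)(F)F.c1ccc([C:3]#[CH:7])nc1>>O=C1O[C@@H:4]2[CH:9]=[CH:1][C@@:8]1(C(F)(F)F)[C:3](c1ccccn1)=[CH:7]2`

Each of the two reactions drawn here, read from left to right, is a Diels-Alder reaction of a 2-pyrone with an alkyne.

The same molecule serves as the diene in both reactions: a pyrone ring made up of the lactone carbonyl carbon, the ring oxygen and the carbons C4, C9, C1 and C8. C4 is bonded to the ring oxygen and carries a hydrogen. C8 is bonded to the carbonyl carbon and carries a trifluoromethyl group, which belongs to both members. C9 and C1 lie between these two atoms, each with one hydrogen. The partner in each case is a terminal alkyne with the triple bond C3-C7, and C7 carries a hydrogen. The bonds that change are the same for both members: C8-C3 forms, C4-C7 forms, and no bond breaks. In the same step C1-C9 rises to a double bond, C8-C1 and C9-C4 each drop to a single bond, and C3-C7 drops to a double bond. The one group that is changed stands on C3, an atom that gains a bond. The trifluoromethyl member has a trifluoromethyl group there; the 2-pyridyl member has a pyridine ring, joined to C3 through the ring carbon next to its nitrogen. Each product is a bicyclic lactone with C4 and C8 as bridgeheads, linked by three two-atom bridges: the ring oxygen with the carbonyl carbon, C9 with C1, and C3 with C7.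

The numbers compared are electronic energies in the gas phase; the two barriers have one kind of zero: the separated molecules; which barrier is the lower is said only for gaps over 1.0 kcal/mol; both levels are asked on one set of geometries, optimised at B3LYP-D3(BJ)/def2-SVP. At M06-2X/def2-TZVP one finds a barrier of 25.0 kcal/mol for the trifluoromethyl member and of 22.7 kcal/mol for the 2-pyridyl member, a gap of 2.3 kcal/mol with the 2-pyridyl member as the lower. The trifluoromethyl member comes to a barrier of 24.4 kcal/mol at ωB97M-V/def2-TZVP, the 2-pyridyl member to one of 22.7 kcal/mol; between the two lies a gap of 1.7 kcal/mol, the 2-pyridyl member being the lower. The barriers move by -0.6 kcal/mol for the trifluoromethyl member and by 0.0 kcal/mol for the 2-pyridyl member between M06-2X/def2-TZVP and ωB97M-V/def2-TZVP; the gap between the two, counted as the 2-pyridyl member's barrier less the trifluoromethyl member's, changes from -2.3 kcal/mol to -1.7 kcal/mol, by 0.6 kcal/mol. Taking the counted pairs of the class together, 533 pairs of 315 reactions, barriers move by 0.5 kcal/mol in the median, gaps by 0.3 kcal/mol, each taken without its sign; in eight of ten pairs the gap moves by 0.6 kcal/mol at most; 319 of the pairs have a gap that is called at M06-2X/def2-TZVP: at ωB97M-V/def2-TZVP the order is kept in 273 of these, turned round in none and too close to call in 46; this pair is among those counted. For a further pair of this class, carry the gap over from M06-2X/def2-TZVP to ωB97M-V/def2-TZVP unchanged and allow 0.6 kcal/mol, which covers eight cases of ten; a single barrier moves further, though by less than twice as much: 0.5 kcal/mol in the median against 0.3 kcal/mol; these numbers are on the change of level alone, not on how true either level is. For this pair the gap's move is 0.6 kcal/mol: within the 0.6 kcal/mol of eight in ten; and the order stands: the lower barrier is the 2-pyridyl member's at M06-2X/def2-TZVP and at ωB97M-V/def2-TZVP.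

How often such an estimate holds was counted on some computed cases of the class; for further cases it may hold less often.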